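Which bonds change in the step `CC(=O)OC[N+:9](=[CH2:5])[B-:6](F)(F)[CH2:8]/[CH:7]=[CH:1]/C>>CC(=O)OC[N:9]([CH2:5][C@H:1](C)[CH:7]=[CH2:8])[B:6](F)F`, and what does the calculation give for its two sides?

The bond to be made is C1-C5, between the methyl-bearing alkene carbon of the allyl chain and the imine carbon; the bond to be broken is C8-B6, between the methylene end of that chain and boron. As drawn, from left to right, this step is a transfer of the allyl group from boron to the imine carbon within the adduct of an allylborane with an imine, over a ring of six, giving an aminoborane.

The left side is one molecule, `[CH2:5]=[N+:9](COC(C)=O)[B-:6](F)(F)[CH2:8]/[CH:7]=[CH:1]/C`. In it N9 carries a formal positive charge and a double bond to C5, which is a methylene carbon. N9 also bears an acetoxymethyl group. B6 carries a formal negative charge and two fluorines. The allyl chain on boron has its double bond at C1-C7, drawn trans, and a methyl group on C1.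

The right side is again one molecule, `[CH2:8]=[CH:7][C@@H:1](C)[CH2:5][N:9](COC(C)=O)[B:6](F)F`, and it has no formal charge on any atom. On this side C1-C7 drops to a single bond, C7-C8 rises to a double bond, and N9-C5 drops to a single bond. C8 is now the terminal methylene of a vinyl group on C1. C1 has become a stereocentre, drawn with one defined configuration. B6 is now three-coordinate, and N9 is a neutral nitrogen.

Everything here is at B3LYP-D3(BJ)/def2-SVP in the gas phase, the geometries and harmonic frequencies too; each reaction energy is the difference between the reactant and the product, each at its lowest located minimum: what the product side has, less what the reactant side has; the class is one in which one molecule becomes another; free energies are for ideal gases at 298.15 K, each species at 1 atm; the entropy term of a correction is minus that temperature times the change of entropy, so a loss of entropy gives it a plus sign. For this step the calculation gives a reaction energy of -25.8 kcal/mol in electronic energy and of -24.1 kcal/mol in free energy: its correction is +1.7 kcal/mol. Whatever the class, over 17,607 computed steps in which one molecule becomes another, the largest with 26 non-hydrogen atoms, the median correction is +0.1 kcal/mol, four in five from -1.6 kcal/mol to +3.1 kcal/mol; without a class to go by, the rule by the count of molecules gives the estimate: the electronic reaction energy itself, with a margin of 3.0 kcal/mol. In this one class 192 steps are counted: median correction +1.5 kcal/mol, four fifths of them between +0.5 kcal/mol and +2.6 kcal/mol; the step told here stands inside that range. On a further step of the class the estimate of the reaction energy in free energy is its electronic reaction energy plus 1.5 kcal/mol, with a margin of 1.1 kcal/mol (how far that range reaches from its median: at least four in five of the counted steps stay within that margin); what the margin covers is the correction's spread, not the error of a reaction energy; this class's margin exceeds half of its median correction (1.1 kcal/mol against 1.5 kcal/mol): four in five counted steps are corrected the same way, by anything from +0.5 kcal/mol to +2.6 kcal/mol, so the class's rule gives the sign rather than the amount. This step by the count of molecules: -25.8 kcal/mol unchanged, against -24.1 kcal/mol from the calculation, a gap of 1.7 kcal/mol, inside the count's margin of 3.0 kcal/mol. By the class's rule the estimate is -25.8 kcal/mol plus 1.5 kcal/mol, or -24.3 kcal/mol: a gap of 0.2 kcal/mol to the computed -24.1 kcal/mol, inside that rule's margin of 1.1 kcal/mol; here the class's rule comes nearer.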